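`C[C:2](C)=[CH2:3].[H]/N=[CH:1]/C=C(\C)O`

Look at the bonds between C1, C2, C3 and H1, the ones that have to be made and broken, in this reaction: `C[C:2](C)=[CH2:3].[H]/N=[CH:1]/C=C(\C)O>>[H]/N=[C:1](\C=C(/C)O)[C:2](C)(C)[CH3:3]`. This step is classed by the bonds that change in it: a carbon-carbon bond forms, a carbon-hydrogen bond forms, a carbon-hydrogen bond breaks and a carbon-carbon double bond becomes a single bond; the other members are steps that start from two molecules, taken from a public data set and computed anew, that share this pattern. Of a structure only the changing bonds, and which of them have an atom in common, decide on membership; 10 non-hydrogen atoms is the largest member's size.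

What are the two molecules you start from? One is isobutene. Its C2 carries two methyl groups and no hydrogen, and it is doubly bonded to C3, a terminal methylene carbon with two hydrogens on it. The other is an open chain with nitrogen at one end. There C1 is doubly bonded to a nitrogen that carries a hydrogen, C1 bears H1, and its remaining bond goes to a carbon with one hydrogen. That carbon is doubly bonded to a carbon bearing a hydroxyl group and a methyl group.

What does each reacting atom do? C1 gives up H1: the C1-H1 bond breaks. Where does H1 go? To C3, where the C3-H1 bond forms. And what takes the place of H1 on C1? The carbon C2, through the new bond C2-C1, while C2-C3 drops to a single bond. Which atoms make up the ring at the saddle point? C1, C2, C3 and H1, a ring of four atoms.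

What is new in the product? C1 now bears a tert-butyl group where H1 stood: C2 is a quaternary carbon holding C1, C3 and two methyl groups, and C3 is a methyl group.

Geometries from B3LYP-D3(BJ)/def2-SVP; on them electronic energies in the gas phase, barriers from the separated molecules. At B3LYP-D3(BJ)/def2-SVP this step's barrier is 71.0 kcal/mol, at ωB97M-V/def2-TZVP 76.5 kcal/mol: a move by +5.5 kcal/mol. Among the 86 steps of its class computed alike the median move is +3.6 kcal/mol; between +1.1 kcal/mol and +5.8 kcal/mol lie eight of ten: this step lies inside that span. The barrier at ωB97M-V/def2-TZVP of a next step computed alike is estimated by its barrier at B3LYP-D3(BJ)/def2-SVP with the class's median added, give or take 2.5 kcal/mol: of the steps counted, eight of ten or more bear that out. With nothing added this step's barriers at B3LYP-D3(BJ)/def2-SVP and at ωB97M-V/def2-TZVP lie 5.5 kcal/mol apart; the sum with the median, 74.6 kcal/mol, is 1.9 kcal/mol off, within the allowance. This step belongs to the 86 steps counted.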